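Let us start with the groups that sit on the reacting atoms, and put the step on the board as drawn: `C/[N:9]=[C:1](\C)[O:7][c:3]1ccc(OC(F)(F)F)cc1>>C[N:9]([C:1](C)=[O:7])[c:3]1ccc(OC(F)(F)F)cc1`.

On the left, N9 carries a methyl group and is drawn double to C1. C1 carries a second methyl group and a single bond to O7, and O7 is joined to C3, a carbon of the aromatic ring. The ring has a trifluoromethoxy group opposite C3, and that group looks the same on both sides of the arrow. Now read the atoms in a line: C3, O7, C1, N9. That is an open chain, and the product has a bond between its two ends. So the ring carbon trades its oxygen for a nitrogen. C3-N9 forms and C3-O7 breaks. O7-C1 rises to a double bond, and C1-N9 drops to a single bond. On the right, N9 carries the methyl group, the aromatic ring and the acetyl group.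

As drawn, from left to right, this step is a Chapman rearrangement.

The drawing gives us no energies, so we have questions to put. How high is the saddle point above the reactant? How far does that number differ from level to level? And what does the whole step release?

The saddle point and the minima on both sides were optimised at B3LYP-D3(BJ)/def2-SVP. The other levels we have are single points on those geometries. Before any energy goes on the board, we fix the convention: the level is B3LYP-D3(BJ)/def2-SVP in the gas phase and the energies are given in electronic energy, unless something else is named; a barrier is counted from the reactant at its lowest located minimum.

We take the shifts ahead of the barriers, and we begin with the dispersion term.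

At B3LYP-D3(BJ)/def2-SVP, in electronic energy, the D3(BJ) dispersion term moves the barrier, counted from the reactant at its lowest located minimum, by 0.2 kcal/mol, which counts as about the same.

The second shift goes on the board next.

Going from B3LYP-D3(BJ)/def2-SVP to ωB97X-D/def2-TZVP//B3LYP-D3(BJ)/def2-SVP, in electronic energy in the gas phase, moves the barrier, counted from the reactant at its lowest located minimum, by 0.5 kcal/mol, which counts as about the same.

Now we write down the barriers themselves. In the calculation, the barrier in electronic energy above the reactant at its lowest located minimum in the gas phase, always with the saddle point and the minima on both sides as optimised at B3LYP-D3(BJ)/def2-SVP, comes to 39.7 kcal/mol at B3LYP-D3(BJ)/def2-SVP, 39.9 kcal/mol at B3LYP/def2-SVP and 40.2 kcal/mol at ωB97X-D/def2-TZVP.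

That leaves the two ends of the step. Our first entry from the calculation is a -20.4 kcal/mol reaction energy in electronic energy between the separate, relaxed molecules of the two sides at B3LYP-D3(BJ)/def2-SVP in the gas phase. Beside it we write a -18.2 kcal/mol reaction energy in electronic energy between the separate, relaxed molecules of the two sides at B3LYP/def2-SVP//B3LYP-D3(BJ)/def2-SVP in the gas phase. The final entry on the board is a -20.2 kcal/mol reaction energy in electronic energy between the separate, relaxed molecules of the two sides at ωB97X-D/def2-TZVP//B3LYP-D3(BJ)/def2-SVP in the gas phase.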